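Two bonds are at stake in `COC(OC)[CH-:4][S@+:9](C)[CH2:8][CH:5]=[CH2:6]>>COC(OC)[C@@H:4]([CH2:6][CH:5]=[CH2:8])[S:9]C`: C6-C4 forms and C8-S9 breaks. C4 carries the negative charge as drawn and bears a carbon with two methoxy groups; S9 carries the positive charge and bears a methyl group and the allyl chain through C8. In the product both charges are gone, S9 keeps its methyl group and stays attached to C4, and the chain is now joined through C6. C5-C8 rises to a double bond and C6-C5 drops to a single bond. As drawn, from left to right, this step is a [2,3]-sigmatropic rearrangement of an allylic sulfonium or ammonium ylide. The saddle point and the minima on both sides were optimised at B3LYP-D3(BJ)/def2-SVP, and each other level below is a single point on those geometries.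

How high is the barrier for this step, and how much does that number depend on the level used? What does each of the other levels do to it? One convention comes before any energy: barriers are counted from the reactant at its lowest located minimum; unless something else is named they are given in electronic energy, in the gas phase, at B3LYP-D3(BJ)/def2-SVP.

Start with the dispersion term. At B3LYP-D3(BJ)/def2-SVP, in electronic energy, the D3(BJ) dispersion term moves the barrier, counted from the reactant at its lowest located minimum, by 0.7 kcal/mol, which counts as about the same. Three levels then swap both the method and the basis set. Take the first of them. In electronic energy in the gas phase, the change from B3LYP-D3(BJ)/def2-SVP to M06-2X/6-311+G(d,p)//B3LYP-D3(BJ)/def2-SVP raises the barrier, counted from the reactant at its lowest located minimum, by 3.6 kcal/mol. For the second, in electronic energy in the gas phase, the change from B3LYP-D3(BJ)/def2-SVP to PBE0-D3(BJ)/def2-TZVP//B3LYP-D3(BJ)/def2-SVP raises the barrier, counted from the reactant at its lowest located minimum, by 4.1 kcal/mol. For the third, in electronic energy in the gas phase, the change from B3LYP-D3(BJ)/def2-SVP to ωB97M-V/def2-TZVP//B3LYP-D3(BJ)/def2-SVP raises the barrier, counted from the reactant at its lowest located minimum, by 7.0 kcal/mol. The last level keeps the basis set of the geometry's own level and swaps the method. In electronic energy in the gas phase, the change from B3LYP-D3(BJ)/def2-SVP to ωB97X-D/def2-SVP//B3LYP-D3(BJ)/def2-SVP raises the barrier, counted from the reactant at its lowest located minimum, by 4.5 kcal/mol.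

Now the barriers themselves, in the same order of levels. With the saddle point and the minima on both sides kept as optimised at B3LYP-D3(BJ)/def2-SVP, the barrier in electronic energy above the reactant at its lowest located minimum in the gas phase comes to 4.5 kcal/mol at B3LYP-D3(BJ)/def2-SVP, 5.2 kcal/mol at B3LYP/def2-SVP, 8.1 kcal/mol at M06-2X/6-311+G(d,p), 8.6 kcal/mol at PBE0-D3(BJ)/def2-TZVP, 11.5 kcal/mol at ωB97M-V/def2-TZVP and 9.0 kcal/mol at ωB97X-D/def2-SVP.

That leaves the step as a whole, from the charged ends of the reactant to the neutral product. The step carries a -50.5 kcal/mol reaction energy in electronic energy between the separate, relaxed molecules of the two sides at B3LYP-D3(BJ)/def2-SVP in the gas phase. Beside it stand a -52.0 kcal/mol reaction energy in electronic energy between the separate, relaxed molecules of the two sides at B3LYP/def2-SVP//B3LYP-D3(BJ)/def2-SVP in the gas phase and a -53.2 kcal/mol reaction energy in electronic energy between the separate, relaxed molecules of the two sides at M06-2X/6-311+G(d,p)//B3LYP-D3(BJ)/def2-SVP in the gas phase. Then come a -46.1 kcal/mol reaction energy in electronic energy between the separate, relaxed molecules of the two sides at PBE0-D3(BJ)/def2-TZVP//B3LYP-D3(BJ)/def2-SVP in the gas phase and a -49.1 kcal/mol reaction energy in electronic energy between the separate, relaxed molecules of the two sides at ωB97M-V/def2-TZVP//B3LYP-D3(BJ)/def2-SVP in the gas phase. The set closes with a -54.7 kcal/mol reaction energy in electronic energy between the separate, relaxed molecules of the two sides at ωB97X-D/def2-SVP//B3LYP-D3(BJ)/def2-SVP in the gas phase.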